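`FC(F)(F)c1ccc(/[CH:6]=[CH:7]/[CH2:2][SiH3:8])cc1>>FC(F)(F)c1ccc([C@@H:6]([CH:7]=[CH2:2])[SiH3:8])cc1`

`O=C/[CH:6]=[CH:7]/[CH2:2][SiH3:8]>>O=C[C@@H:6]([CH:7]=[CH2:2])[SiH3:8]`

As drawn, from left to right, either reaction is a 1,3-silyl shift of an allylsilane.

Both reactions share a reacting chain of three carbons, C2, C7 and C6, with a silyl group on the methylene end C2 and a double bond, drawn trans, between C7 and C6. In both, Si8-C6 forms and Si8-C2 breaks, while C7-C6 drops to a single bond and C2-C7 rises to a double bond. Silicon keeps its three hydrogens and ends on the opposite end of the chain. The one group that differs stands directly on a reacting atom: it is the substituent on C6, the atom that gains the bond to silicon. In the 4-(trifluoromethyl)phenyl member it is a benzene ring, joined to C6 through one ring carbon and carrying the trifluoromethyl group at the para position. In the formyl member it is an aldehyde group, with its carbonyl carbon bonded to C6. Each product has a terminal vinyl group, made of C7 and C2, on C6. That carbon bears four different substituents in the product: hydrogen, silyl, vinyl and the group that differs. The formyl member's product is an aldehyde with silicon on the carbon next to the carbonyl carbon; the 4-(trifluoromethyl)phenyl member's product has silicon on the carbon attached to the ring.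

No lower barrier is named where the two lie within 1.0 kcal/mol; the two barriers have the same kind of zero: the reactant at its lowest located minimum; all barriers here come from one level, B3LYP-D3(BJ)/def2-SVP, in the gas phase; each structure is optimised at B3LYP-D3(BJ)/def2-SVP, and the harmonic frequencies are computed on it at the same level; 298.15 K and 1 atm, ideal gas, are the conditions of the free energies. The 4-(trifluoromethyl)phenyl member comes to a barrier of 47.5 kcal/mol in electronic energy, the formyl member to one of 43.2 kcal/mol, a gap of 4.3 kcal/mol with the formyl member as the lower. The barriers in free energy are 48.1 kcal/mol for the 4-(trifluoromethyl)phenyl member and 43.8 kcal/mol for the formyl member; the formyl member's is the lower by 4.3 kcal/mol. From electronic energy to free energy the 4-(trifluoromethyl)phenyl member's barrier moves by +0.6 kcal/mol and the formyl member's by +0.6 kcal/mol; the gap, the formyl member's barrier less the 4-(trifluoromethyl)phenyl member's, stays at -4.3 kcal/mol: unchanged to the tenth. Over 257 counted pairs, made of 198 reactions of this class, the sizes of the moves have these medians: 0.4 kcal/mol for a barrier, 0.3 kcal/mol for a gap; for eight of ten gaps the move is 0.6 kcal/mol or less; of the 166 pairs whose gap is called in electronic energy, the order in free energy is the same in 153, the reverse in none and too close to call in 13; this pair is among those counted. Should a further pair of this class come up, the gap in free energy is estimated as the gap in electronic energy, plus or minus 0.6 kcal/mol in eight cases of ten; a single barrier moves further, though by less than twice as much: 0.4 kcal/mol in the median against 0.3 kcal/mol; these numbers are on the change of the kind of energy alone, not on how true the harmonic treatment is. This pair's gap moves by 0.0 kcal/mol, within the allowance of 0.6 kcal/mol; the pair's order holds: the formyl member has the lower barrier in electronic energy and in free energy.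

How often such an estimate holds was counted on some computed cases of the class; for further cases it may hold less often.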